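The bonds to be made and broken are read from the labelled reaction `O=C1CCC[C:9](Cl)=[CH:2]1.FC(F)(F)[C:3](=[O:1])[O:6][OH:10]>>O=C1CCC[C@@:9]2(Cl)[C@@H:2]1[O:10]2.FC(F)(F)[C:3]([OH:1])=[O:6]`: C2-O10, C9-O10 and H10-O1 form, while O10-H10 and O10-O6 break. The step drawn here, read from left to right, is an epoxidation of an alkene by a peracid (the Prilezhaev reaction). Two molecules stand on the left. One is a cyclohexenone, a six-membered ring ketone whose ring also holds a carbon-carbon double bond, C2-C9. C2 is bonded directly to the ketone carbon and carries a hydrogen atom. C9 carries a chlorine atom and is bonded to a methylene group of the ring. The other molecule is trifluoroperacetic acid, in which a trifluoromethyl group stands on C3. C3 is doubly bonded to O1 and singly bonded to O6, O6 is bonded to O10, and O10 bears H10. Two molecules stand on the right as well. O10 passes from O6 to the ring carbons and bridges C2 and C9, and C2-C9 drops to a single bond. The product of the ring is an epoxide: a three-membered ring of C2, C9 and O10 is fused to the six-membered ring, and C2 and C9 are drawn as stereocentres with a defined configuration. H10 passes from O10 to O1. C3-O1 drops to a single bond, and O6-C3 rises to a double bond. The other product is trifluoroacetic acid, with O1 as its hydroxyl oxygen and O6 as its carbonyl oxygen. Both levels are run on one set of geometries, from B3LYP-D3(BJ)/def2-SVP; the energies are electronic, in the gas phase; each reaction energy is taken between the separate, relaxed molecules of the two sides. For this step the calculation gives a reaction energy of -47.0 kcal/mol at B3LYP-D3(BJ)/def2-SVP and of -43.6 kcal/mol at B3LYP-D3(BJ)/def2-TZVP, a shift of +3.4 kcal/mol. Among the 503 steps counted for this class, shifts run from +2.3 kcal/mol to +3.4 kcal/mol in eight cases of ten, with a median of +2.8 kcal/mol; among those counted, this step lies at the upper end of that span. As to a further step of the class, its reaction energy at B3LYP-D3(BJ)/def2-SVP plus 2.8 kcal/mol stands for the one at B3LYP-D3(BJ)/def2-TZVP, allowing 0.6 kcal/mol, as far as that span reaches from the median; the margin is on the shift between the two levels alone, not on how accurate either level is. Worked on this step, -47.0 kcal/mol plus 2.8 kcal/mol makes -44.2 kcal/mol; at B3LYP-D3(BJ)/def2-TZVP the calculation gives -43.6 kcal/mol; the difference, 0.6 kcal/mol, is inside the margin.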